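Let us put the step on the board: `c1cc(ccc1OC)[C@@H]1c2sc(=O)[nH]c2SC[C@@H]1[CH:9]=[O:7].[OH:4][C:1](=O)[C@@H]1CCC[N:6]1[C:5]1=[CH:8]COCC1>>[nH]1c2c(sc1=O)[C@@H](c1ccc(cc1)OC)[C@H](CS2)[C@@H:9]([C@H:8]1/[C:5](=[N+:6]2/[C@@H](CCC2)[C:1](=O)[O-:4])CCOC1)[OH:7]`. We begin on the left. C9 is the aldehyde carbon of the substrate, doubly bonded to O7 and carrying one hydrogen. In the pyranone proline enamine, C8 is doubly bonded to C5, and C5 carries N6 of the proline ring. That ring also bears the carboxylic acid, with C1, O4 and H4. Between the two sides, C9-C8 forms, O7-H4 forms and H4-O4 breaks, while C5-C8 turns into a single bond, N6-C5 rises to a double bond and C9-O7 falls to a single bond. On the right, N6 carries a positive charge and O4 a negative one.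

The change drawn is an addition of a proline enamine to an aldehyde.

So how high is the barrier of this step? In which kind of energy do we quote it, and from which zero? We need a convention: the scale is gas-phase electronic energy, from the separate molecules, unless said otherwise. Behind both geometries and energies stands the neural network potential OrbMol v2. On that footing, the calculation shows a 6.1 kcal/mol barrier above the separated molecules, in electronic energy. The barrier is that of one initial conformer.

Now we turn from bare electronic energy to free energy. Treating low modes after Grimme means giving each vibration an entropy between that of a harmonic oscillator and that of a free rotor, closer to the rotor the softer the vibration, while zero-point energy and enthalpy stay harmonic. On the scale of free energy (298 K, 1 atm, low modes after Grimme), the barrier counted from the separate molecules lies 16.5 kcal/mol higher than in electronic energy. Our saddle point then shows a 22.6 kcal/mol barrier above the isolated molecules, in free energy.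

What happens if we change the zero? We can count from the two molecules apart, or from the minimum they form with each other. From the two partners' complex the electronic barrier is 8.2 kcal/mol higher than from the separated molecules. That second count comes to a 14.3 kcal/mol barrier above the complex of both partners, in electronic energy. Its counterpart is a 16.6 kcal/mol barrier above the two partners' complex, in free energy.

Where does the step lead? It has a reaction energy of -1.9 kcal/mol between the minima at either end (from the complex, not from the separate molecules), in electronic energy. The potential imitates ωB97M-V in def2-TZVPD. To agree with DFT on similar steps, the energy of the saddle point was lowered by three tenths of a kcal/mol.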